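The starting molecule is an allyl vinyl ether: one oxygen joins a vinyl group to a carbon that also carries a tert-butyl group and a second vinyl group. The product is an open-chain aldehyde with a trans double bond next to the tert-butyl group.

`CC(C)(C)[C@@H:3]([O:7][CH:9]=[CH2:4])[CH:6]=[CH2:2]>>CC(C)(C)/[CH:3]=[CH:6]/[CH2:2][CH2:4][CH:9]=[O:7]`

One bond forms, C4-C2, between the two methylene ends. One bond breaks, O7-C3, the link from the oxygen to the allylic carbon. At the transition state the reacting atoms form a ring of six atoms, in a boat shape.

The IAO charges on the labelled atoms, at B3LYP-D3(BJ)/def2-SVP, in e, each at the reactant end of the path, at the transition state and at the product end: C4 -0.40, -0.35, -0.29; C9 0.07, 0.15, 0.27; O7 -0.33, -0.45, -0.37; C3 0.09, 0.03, -0.13; C6 -0.13, -0.17, -0.15; C2 -0.29, -0.21, -0.23.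

O7 is the ether oxygen of the drawing, placed between the vinyl carbon C9 and the carbon C3 that bears the tert-butyl group; in the product it is the aldehyde oxygen. In the calculation, on the way to the transition state O7 has become more negative by 0.12 e: the largest such shift among the labelled atoms.

The Wiberg bond orders (IAO basis, at B3LYP-D3(BJ)/def2-SVP) of the bonds that change, again at the reactant end of the path, the transition state and the product end: C4-C2 0.00, 0.27, 0.99; O7-C3 0.92, 0.35, 0.00; C9-O7 1.08, 1.41, 1.94; C3-C6 1.01, 1.37, 1.92; C4-C9 1.86, 1.53, 1.00; C6-C2 1.97, 1.57, 1.03.

O7-C3 is the bond to the allylic carbon, and C4-C2 joins two carbons that are terminal methylene groups in the drawn ether. By the computed bond orders, among the bonds that form or break the one furthest along at the transition state is O7-C3, which breaks, at 62% of its change in bond order; the one least far along is C4-C2, which forms, at 27%.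

A synchronicity of 1 would mean that the bonds that form or break (C4-C2 and O7-C3) have all gone through the same share of their change in bond order at the transition state; it is 0.61, and the bonds that only change their order are not counted in it.

C4-C2 makes up 55% of the stretching of the two forming and breaking bonds in the transition state's imaginary mode (354i cm-1): the largest share.

Two of the changing bonds end at the oxygen O7, one to each of its carbon neighbours.

Reactant end of the path, transition state, product end: in that order, the sum of the Wiberg orders of the changing bonds that end at one atom: O7 (O7-C3 and C9-O7): 2.00, 1.76, 1.94, the transition state's the lowest of the three.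

For the passage of the ether through the ring of six atoms to the aldehyde, the calculation gives a 36.0 kcal/mol barrier in electronic energy above the reactant at its lowest located minimum at ωB97M-V/def2-TZVP//B3LYP-D3(BJ)/def2-SVP in the gas phase.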